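Picture the forecaster looking at the two sides of this step: `[H]/[N:7]=[C:2](\C)[C:8](C)(C)[C:1](C)(O)[NH2:4]>>C[C:2]([NH2:7])=[C:8](C)C.[H]/[N:4]=[C:1](\C)O`. What was its first thought? The forecaster pictured the six reacting atoms as a ring that should be comfortable to close. You can check the ring yourself on the drawn structures. N7 is doubly bonded to C2, C2 is bonded to C8, C8 to C1, C1 to N4, and N4 carries H4. In the products the former H4 sits on N7, so N7-H4 forms and N4-H4 breaks. The reactant is one molecule and the products are two, so C8-C1 breaks. The products are `CC(C)=C(C)N` and `[H]/N=C(\C)O`.

How high did the forecaster think the barrier would be? The forecaster reasoned that the bond between the two fully substituted carbons should be weak. It thought that the hydroxyl group and the nitrogen on C1 would stabilise positive character growing there, and that the growing enamine would take up negative character at C8. The forecaster judged the imine nitrogen to be a good base. It expected both effects to make the barrier lower than in related fragmentations.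

What about the geometry? The forecaster assumed a basic acceptor and an amine donor of low acidity. From that pairing it expected H4 to sit roughly in the middle between the two nitrogens or slightly beyond. It expected the carbon-carbon bond to be markedly stretched. The forecaster thought the step would cost energy and that the carbon-carbon cleavage would be advanced, and it concluded that the transition state should be late.

The RGD1 data set gives the saddle point and the energies: electronic energies at B3LYP-D3/TZVP in the gas phase, each side as the set optimised it, each molecule on its own. Ours, on the set's geometries, are the bond orders (Wiberg, IAO basis) and the IAO charges, at B3LYP-D3(BJ)/def2-SVP. The set assigned the saddle point to this reaction with a trained classifier, and it reports no path followed from it at a DFT level.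

Take the geometry before the energies, and begin with the hydrogen. Where does H4 sit in the six-membered ring of reacting atoms? The optimised saddle point has an N4-H4 distance of 1.22 Å at the transition state. On this distance, the forecast of 1.30 Å for N4-H4 was 0.08 Å too long, which counts as a hit. You can set the other nitrogen beside it: N7-H4 at the transition state, 1.37 Å, is longer than N4-H4, 1.22 Å.

Now the carbon-carbon bond. The same structure shows a C8-C1 distance of 2.35 Å at the transition state. The forecast of 2.10 Å for C8-C1 was 0.25 Å too short.

Lengths are one measure; the bond orders are another. In the calculation you find N7-H4 with a bond order of 0.38 and C8-C1 with a bond order of 0.30. The three bonds of the ring that only change their order can be read in the same way. They come out as C1-N4 with a bond order of 1.39, C2-C8 with a bond order of 1.36 and C2-N7 with a bond order of 1.44.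

Next the energies. How high is the saddle point? The data set gives a barrier of 34.0 kcal/mol above the reactant. For that height, the blind forecast of 30.0 kcal/mol for the barrier was 4.0 kcal/mol too low. The two sides of the step are separated by a 10.0 kcal/mol reaction energy. Seen from the enamine and its partner, the back reaction has a reverse barrier of 24.0 kcal/mol above the separate products.

One question remains: how far has each bond come at the saddle point? Each bond is given as a share of its own change between the reactant and the products. For the two bonds to hydrogen, N7-H4 stands at 38% of its change in bond order at the transition state, and N4-H4 stands at 39% of its change in bond order. For the carbon-carbon bond, C8-C1 stands at 67% of its change in bond order. The overall figure follows: on average the three forming and breaking bonds stand at 48% of their change in bond order. As to where that places the saddle point, the blind forecast that the transition state would be late does not hold: the saddle point is central.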